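In `CC(C)[n:2]1[n:7][c:9](C)[o:5][c:8]1=O>>CC(C)[N-:2][N+:7]#[C:9]C.O=[C:8]=[O:5]`, the bonds that have to be broken are C9-O5 and N2-C8, and no bond has to be made between atoms that are unconnected in the reactant.

The step drawn here, read from left to right, is a loss of carbon dioxide from a 1,3,4-oxadiazol-2(3H)-one to a nitrile imine.

What does the reactant look like around those bonds? `CC(C)[n:2]1[n:7][c:9](C)[o:5][c:8]1=O` is a five-membered ring of N2, N7, C9, O5 and C8, and it carries no formal charge. N2 stands between N7 and C8 and bears the isopropyl group. C9 stands between N7 and O5 and bears the methyl group. C8 stands between O5 and N2 and bears the carbonyl oxygen outside the ring.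

Where does the ring come apart? C9-O5 and N2-C8 are the two ring bonds that break, and they lie on opposite sides of the ring, so two fragments separate. One fragment holds C8, O5 and the carbonyl oxygen. The other holds N2, N7 and C9 with their isopropyl and methyl groups.

What is new in each product? In `O=[C:8]=[O:5]`, C8-O5 rises to a double bond, and C8 now bears two double bonds, one to O5 and one to the former carbonyl oxygen. In `CC(C)[N-:2][N+:7]#[C:9]C`, the ring is gone and an open chain remains: C9-N7 rises to a triple bond, N7 bears a formal positive charge, and N2, now bound to N7 and the isopropyl group alone, bears a formal negative charge.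

Geometries from B3LYP-D3(BJ)/def2-SVP; on them electronic energies in the gas phase, barriers from the reactant at its lowest located minimum. The barrier of this step: 54.9 kcal/mol at B3LYP-D3(BJ)/def2-SVP; 59.9 kcal/mol at ωB97M-V/def2-TZVP; the move, +5.0 kcal/mol. The class's own record, 83 steps computed alike: a median move of +5.6 kcal/mol, eight of ten from +5.0 kcal/mol to +6.7 kcal/mol: this step lies at the lower edge of that span. Add the class's median to a barrier at B3LYP-D3(BJ)/def2-SVP: in eight of ten or more of these steps the sum lay within 1.1 kcal/mol of the barrier at ωB97M-V/def2-TZVP; on a next step of the class allow for as much. On this step itself 54.9 kcal/mol with the median added gives 60.5 kcal/mol, 0.6 kcal/mol from the 59.9 kcal/mol at ωB97M-V/def2-TZVP: within that allowance; with nothing added the two barriers lie 5.0 kcal/mol apart; this step is one of the 83 steps counted.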